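`COC(=O)[C:8](/[CH:2]=[N:7]/c1cccc(Cl)c1)=[N+:1]=[N-:6]`

Which bonds have to be made and broken among C8, C2, N7, N6 and N1 in `COC(=O)[C:8](/[CH:2]=[N:7]/c1cccc(Cl)c1)=[N+:1]=[N-:6]>>COC(=O)[c:8]1[cH:2][n:7](-c2cccc(Cl)c2)[n:6][n:1]1`? As drawn, from left to right, this step is a ring closure of an alpha-diazoimine to a 1,2,3-triazole.

N7-N6 forms as a new bond, and it is the one bond on the list of changes that appears from nothing. It joins the imine nitrogen to the terminal nitrogen of the diazo group. Between the reacting atoms, nothing breaks outright.

What do these atoms carry in the reactant, `COC(=O)[C:8](/[CH:2]=[N:7]/c1cccc(Cl)c1)=[N+:1]=[N-:6]`? C8 is the diazo carbon. It bears the methyl ester group, a single bond to C2 and a double bond to N1. N1 carries the formal positive charge and is double-bonded to N6, which carries the formal negative charge and has no other neighbour. C2 bears one hydrogen and is double-bonded to N7. N7 bears a phenyl ring with a chlorine at a meta position.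

What happens to the bonds that stay? N7-C2 drops to a single bond, and so does C8-N1. C2-C8 gains double-bond character. N1-N6 joins the same two nitrogens on both sides of the reaction and remains as a ring bond.

What is new in the product, `COC(=O)[c:8]1[cH:2][n:7](-c2cccc(Cl)c2)[n:6][n:1]1`? A five-membered ring now runs through C8, C2, N7, N6 and N1, closed by N7-N6, and the two formal charges are gone. N6 and N1 are bare ring nitrogens. C8 still bears the ester group, C2 its hydrogen and N7 the chlorophenyl ring.

Counted from the reactant at its lowest located minimum: electronic energies, gas phase, geometries from B3LYP-D3(BJ)/def2-SVP throughout. 8.0 kcal/mol at B3LYP/def2-SVP, 7.4 kcal/mol at B3LYP-D3(BJ)/def2-SVP: this step's barrier moves by -0.6 kcal/mol between the two. Of its class 65 steps are computed alike: for them that move has a median of -0.6 kcal/mol, and eight of ten lie between -1.0 kcal/mol and +0.2 kcal/mol: this step lies inside that span. The barrier at B3LYP/def2-SVP with the class's median added came within 0.8 kcal/mol of the barrier at B3LYP-D3(BJ)/def2-SVP in eight of ten or more of these steps: allow for as much on a next step of the class. On this step itself 8.0 kcal/mol with the median added gives 7.4 kcal/mol, 0.0 kcal/mol from the 7.4 kcal/mol at B3LYP-D3(BJ)/def2-SVP: within that allowance; taken as it is, the barrier at B3LYP/def2-SVP misses that at B3LYP-D3(BJ)/def2-SVP by 0.6 kcal/mol; this step is one of the 65 steps counted.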